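The forecaster could see the structures, the bonds that change, the level and the medium, and it could see no number of the calculation. The step as drawn is `O=[C:8]1[CH:2]=[C:3](OC(F)(F)F)[C@H:6]1F>>O=[C:8]=[CH:2]/[C:3](OC(F)(F)F)=[CH:6]\F`.

What do the structures show? The reactant is a four-membered ring. C8 carries the carbonyl oxygen, C3 carries the trifluoromethoxy group and C6 carries the fluorine. C8-C6 breaks, C8-C2 rises to a double bond, C3-C6 rises to a double bond and C2-C3 drops to a single bond. As drawn, from left to right, this step is an electrocyclic ring opening of a cyclobutenone to a vinylketene.

How high should the climb be? The forecaster reasoned that the breaking of C8-C6 and the twisting of the terminal carbon would carry the main cost. The forecaster inferred from the drawn product that the fluorine on C6 would rotate inward during the opening. It reasoned that a lone pair on fluorine would mix badly with the filled breaking bond on that inward path. The barrier should then stand well above that of the parent cyclobutenone. The trifluoromethoxy group and the carbonyl were expected to offset this penalty only in part.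

How should the saddle point look? The forecaster expected the inward fluorine to push the structure somewhat along the path. It still expected a central transition state. The forecaster pictured C8-C6 as clearly stretched at that point, and it guessed a definite length for the bond.

So how high is the climb? What follows is free energy (harmonic, 1 M) at ωB97M-V/def2-TZVP on geometries from B3LYP-D3(BJ)/def2-SVP in the gas phase wherever nothing else is named, with each barrier counted from the reactant at its lowest located minimum. The calculation gives a barrier of 32.9 kcal/mol in free energy (harmonic, 1 M) above the reactant at its lowest located minimum at ωB97M-V/def2-TZVP//B3LYP-D3(BJ)/def2-SVP in the gas phase. The blind forecast of 35.0 kcal/mol for the barrier in free energy (harmonic, 1 M) above the reactant at its lowest located minimum at ωB97M-V/def2-TZVP//B3LYP-D3(BJ)/def2-SVP in the gas phase came out 2.1 kcal/mol too high. The step as a whole comes with a -1.0 kcal/mol reaction energy in free energy (harmonic, 1 M) between the separate, relaxed molecules of the two sides at ωB97M-V/def2-TZVP//B3LYP-D3(BJ)/def2-SVP in the gas phase.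

What kind of saddle point stands at the top? The optimised structure has a single imaginary frequency of 570i cm-1. The path runs in one stage.

How long is the breaking bond there? The path starts with C8-C6 at 1.57 Å at the reactant end of the path and arrives at C8-C6 at 2.12 Å at the transition state. The forecast of 2.15 Å for C8-C6 came out 0.03 Å too long, which counts as a hit.

Where does the charge sit on the two carbons of the breaking bond? By bond order is meant the Wiberg bond order in the IAO basis, by charge the IAO charge, at B3LYP-D3(BJ)/def2-SVP. The carbonyl carbon has a charge of 0.36 e on C8 at the reactant end of the path and a charge of 0.41 e on C8 at the transition state. The carbon bearing fluorine has a charge of 0.13 e on C6 at the reactant end of the path and a charge of 0.04 e on C6 at the transition state.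

How far have the bonds come at the saddle point? The breaking bond and its neighbour in the ketene appear as C8-C6 with a bond order of 0.39 and C8-C2 with a bond order of 1.33. The remaining pair appears as C3-C6 with a bond order of 1.27 and C2-C3 with a bond order of 1.35. C8-C6 stands at 59% of its change in bond order. The blind forecast that the transition state would be central holds: the saddle point is central.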